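`C[C:1](C)=[N+:7](C1CC1)[BH3-:3]`

One change only: the group on N7 is cyclopropyl in `[BH3-:3][N+:7](=[C:1](C)C)C1CC1` and 4-methoxyphenyl in `[BH3-:3][N+:7](=[C:1](C)C)c1ccc(OC)cc1`. The rest of the two molecules is identical: N7 carries a boron with three hydrogens, B3, and is double-bonded to C1, which holds two methyl groups. The cyclopropyl step as drawn is `C[C:1](C)=[N+:7](C1CC1)[BH3-:3]>>C[CH:1](C)[N:7](C1CC1)[BH2:3]`, and the 4-methoxyphenyl step is `COc1ccc([N+:7]([BH3-:3])=[C:1](C)C)cc1>>COc1ccc([N:7]([BH2:3])[CH:1](C)C)cc1`. Reading across the arrow, H3 leaves B3 for C1: H3-C1 forms, B3-H3 breaks, and C1-N7 drops to a single bond. N7 itself is bonded to both C1 and B3. The varied group sits on that nitrogen, one bond away from both atoms that trade H3.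

Open points for me: how high is the barrier with each group on N7? Does the swap show up at H3-C1, where the hydrogen arrives, or at B3-H3, where it leaves? Does the end of the step move?

Barriers now. The level here is ωB97M-V/def2-TZVP//B3LYP-D3(BJ)/def2-SVP in the gas phase and the kind of energy electronic energy, save where another is named; a barrier is measured from the reactant at its lowest located minimum. In the calculation, going from the cyclopropyl member to the 4-methoxyphenyl member raises the barrier in electronic energy above the reactant at its lowest located minimum at ωB97M-V/def2-TZVP//B3LYP-D3(BJ)/def2-SVP in the gas phase by 2.3 kcal/mol, from 23.8 kcal/mol to 26.1 kcal/mol.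

Now the two transition states, side by side. By bond order is meant the Wiberg bond order in the IAO basis, at B3LYP-D3(BJ)/def2-SVP. C1 is the atom that takes up H3, and it is bonded to N7, the seat of the change. The bond to check is H3-C1, then B3-H3: how long is each in each member, and what share of its change in bond order has each made? The two members are about the same in the H3-C1 distance, the B3-H3 distance, the share of its change in bond order that H3-C1 has made and the share of its change in bond order that B3-H3 has made, all at the transition state. Position on the path is the other thing to note for both members: the transition state is early in both members.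

Where the step ends is the remaining question. The products are `[BH2:3][N:7]([CH:1](C)C)C1CC1` and `[BH2:3][N:7](c1ccc(OC)cc1)[CH:1](C)C`: C1 now holds the former H3 and the two methyl groups, and B3 keeps two hydrogens and its bond to N7. The reaction energy in electronic energy between the reactant and the product, each at its lowest located minimum at ωB97M-V/def2-TZVP//B3LYP-D3(BJ)/def2-SVP in the gas phase for the cyclopropyl member, -24.0 kcal/mol, and that for the 4-methoxyphenyl member, -24.3 kcal/mol, are about the same.

Last, the calculation with the geometry method itself gives a barrier for the cyclopropyl member of 25.4 kcal/mol in electronic energy above the reactant at its lowest located minimum at B3LYP-D3(BJ)/def2-SVP in the gas phase, beside a barrier for the 4-methoxyphenyl member of 26.4 kcal/mol in electronic energy above the reactant at its lowest located minimum at B3LYP-D3(BJ)/def2-SVP in the gas phase.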